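Bonds to make and break in `[CH2:3]=[N+:8]=[N-:6].COC[C:2](C)=[CH2:5]>>COC[C@:2]1(C)[CH2:3][N:8]=[N:6][CH2:5]1`: C3-C2 and N6-C5 are the two new ones, and nothing on the list breaks outright. C3-N8 drops to a single bond. C2-C5 drops to a single bond. N8-N6 needs a note: it's drawn double on the left and double on the right, so the drawing alone says nothing about it.

Now who's who, so I can redraw this from memory. The left partner is diazomethane, three heavy atoms in a row: C3 at one end, N8 in the middle with the formal plus, N6 at the other end with the formal minus. The other partner is an alkene with C2 and C5 as its two doubly bonded carbons. C5 is a methylene end. C2 carries a methyl group and a methoxymethyl group, so it has no hydrogen.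

The pairing: both ends of the three-atom unit get attached to the alkene, C3 onto the substituted carbon C2 and N6 onto the methylene end C5. Walking round the product gives C2, C3, N8, N6, C5 and back to C2. That's a five-membered ring with two neighbouring nitrogens joined by a double bond, and the formal charges are gone. C3 and C5 each stand in the ring as a methylene, and no hydrogen moves anywhere. C2 ends up with four carbon neighbours: C3, C5, the methyl group and the methoxymethyl group. It's a quaternary carbon but not a stereocentre: its two ring arms are alike, and the stereo mark in the drawing comes only from the labels. The ether chain stays outside the ring, untouched.

Both new bonds belong to this one step, and at its saddle point the reacting atoms form a ring of five atoms: C3, N8, N6, C5 and C2. How high is that saddle point?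

No structure was relaxed in a solvent: each number there rests on single points at the gas-phase geometries and is set against the gas phase; energies are electronic, at B3LYP-D3(BJ)/def2-SVP, the barrier counted from the complex of the two partners; 0.5 kcal/mol or less counts as about the same. The calculation gives a barrier of 19.1 kcal/mol in the gas phase. In acetonitrile the conductor-like model lowers the barrier by 0.3 kcal/mol and SMD lowers it by 1.0 kcal/mol: the first counts as about the same as in the gas phase. In toluene the conductor-like model lowers the barrier by 0.1 kcal/mol and SMD lowers it by 0.6 kcal/mol: the first counts as about the same as in the gas phase. Acetonitrile and toluene leave the barrier about where the other does, 0.2 kcal/mol apart, both in the conductor-like model. Charges are IAO charges. The labelled atoms are C3, N8 and N6 of the diazomethane and C2 and C5 of the alkene: C3-C2 and N6-C5 form between them, C3-N8 and C2-C5 each drop to a single bond, and N8-N6 stands drawn double on both sides. The labelled atoms bear 0.32 e less charge, whatever its sign, at the transition state than at the reactant end of the path. Of every 100 steps computed alike whose labelled atoms bear over 0.10 e less charge, signs aside, at the transition state, acetonitrile in the conductor-like model lowers the barrier in 31, leaves it about the same in 35 and raises it in 34: this step is one of the 35 with about the same barrier; in SMD acetonitrile lowers this step's barrier.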